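Two new bonds have to be made in `Fc1ccc([N:9]=[N+:8]=[N-:4])cc1.N#C[C:5](C#N)=[CH2:2]>>N#C[C:5]1(C#N)[N:9](c2ccc(F)cc2)[N:8]=[N:4][CH2:2]1`: N9-C5 and N4-C2. The drawing shows no bond breaking outright. C5-C2 drops to a single bond. N9-N8 drops to a single bond as well. N9 carries the fluorine-bearing aryl ring, C5 carries both cyano groups, and C2 is the methylene end of the alkene. The product has a five-membered ring of C5, N9, N8, N4 and C2.

The step drawn here, read from left to right, is a 1,3-dipolar cycloaddition of an azide to an alkene.

How high is the climb to the saddle point of this step, and which number does the phrase "the barrier" actually name? One convention has to be settled for a start: unless something else is named, an energy here is an electronic energy at ωB97M-V/def2-TZVP on geometries from B3LYP-D3(BJ)/def2-SVP in the gas phase and a barrier is counted from the separated molecules. On that footing the calculation finds a barrier that comes to 17.3 kcal/mol in electronic energy above the separated molecules at ωB97M-V/def2-TZVP//B3LYP-D3(BJ)/def2-SVP in the gas phase.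

What happens to that number when the kind of energy changes? Zero-point energy is the next term, and with it the saddle point stands at a barrier that comes to 18.1 kcal/mol in electronic energy with zero-point energy above the separated molecules at ωB97M-V/def2-TZVP//B3LYP-D3(BJ)/def2-SVP in the gas phase. Enthalpy comes next, with a barrier that comes to 17.7 kcal/mol in enthalpy above the separated molecules at ωB97M-V/def2-TZVP//B3LYP-D3(BJ)/def2-SVP in the gas phase. Passing to free energy, the computed value is a barrier that comes to 30.3 kcal/mol in free energy (harmonic, 1 atm) above the separated molecules at ωB97M-V/def2-TZVP//B3LYP-D3(BJ)/def2-SVP in the gas phase. The gap between these kinds of energy is itself a number: the barrier, counted from the separated molecules, rises by 13.0 kcal/mol when free energy (harmonic, 1 atm) takes the place of electronic energy at B3LYP-D3(BJ)/def2-SVP in the gas phase.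

Does the handling of the low modes shift that figure? The calculation has a barrier that comes to 31.5 kcal/mol in free energy (low modes after Grimme, 1 atm) above the separated molecules at ωB97M-V/def2-TZVP//B3LYP-D3(BJ)/def2-SVP in the gas phase.

Which standard state is meant? A standard state is the reference pressure or concentration at which every dissolved species is counted in a free energy. On the other reference, the harmonic treatment yields a barrier that comes to 28.4 kcal/mol in free energy (harmonic, 1 M) above the separated molecules at ωB97M-V/def2-TZVP//B3LYP-D3(BJ)/def2-SVP in the gas phase. Its counterpart is a barrier that comes to 29.6 kcal/mol in free energy (low modes after Grimme, 1 M) above the separated molecules at ωB97M-V/def2-TZVP//B3LYP-D3(BJ)/def2-SVP in the gas phase.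

Do the same geometries give one barrier at every level of theory? Level after level on the same structures (the saddle point and the minima on both sides, from B3LYP-D3(BJ)/def2-SVP), the barrier in electronic energy above the separated molecules in the gas phase reads 10.2 kcal/mol at B3LYP-D3(BJ)/def2-SVP, 16.1 kcal/mol at M06-2X/6-311+G(d,p), 19.3 kcal/mol at M06-2X/def2-TZVP, 18.7 kcal/mol at ωB97X-D/def2-TZVP and 17.3 kcal/mol at ωB97M-V/def2-TZVP.

Each level can also be set against the one that built the geometry: from B3LYP-D3(BJ)/def2-SVP to M06-2X/6-311+G(d,p)//B3LYP-D3(BJ)/def2-SVP the barrier, counted from the separated molecules, rises by 5.9 kcal/mol; both barriers are in electronic energy in the gas phase. Next, from B3LYP-D3(BJ)/def2-SVP to M06-2X/def2-TZVP//B3LYP-D3(BJ)/def2-SVP the barrier, counted from the separated molecules, rises by 9.1 kcal/mol; both barriers are in electronic energy in the gas phase. Then, from B3LYP-D3(BJ)/def2-SVP to ωB97X-D/def2-TZVP//B3LYP-D3(BJ)/def2-SVP the barrier, counted from the separated molecules, rises by 8.5 kcal/mol; both barriers are in electronic energy in the gas phase.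

What does a continuum around the molecules do to the barrier? The barrier, counted from the separated molecules, moves by 0.9 kcal/mol on the way from the gas phase into a conductor-like polarizable continuum model of acetonitrile, at B3LYP-D3(BJ)/def2-SVP, in electronic energy: the two values count as about the same. Next, the barrier, counted from the separated molecules, moves by 0.3 kcal/mol on the way from the gas phase into the SMD (solvation model based on density) continuum model of acetonitrile, at B3LYP-D3(BJ)/def2-SVP, in electronic energy: the two values count as about the same. Then, the barrier, counted from the separated molecules, moves by 0.4 kcal/mol on the way from the gas phase into a conductor-like polarizable continuum model of toluene, at B3LYP-D3(BJ)/def2-SVP, in electronic energy: the two values count as about the same. Finally, the barrier, counted from the separated molecules, moves by 0.3 kcal/mol on the way from the gas phase into the SMD (solvation model based on density) continuum model of toluene, at B3LYP-D3(BJ)/def2-SVP, in electronic energy: the two values count as about the same.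

Where does the step lead once the ring has closed?

The step shows a reaction energy of -15.0 kcal/mol in electronic energy between the minima at the two ends of the path at ωB97M-V/def2-TZVP//B3LYP-D3(BJ)/def2-SVP in the gas phase.

The calculation finds a reaction energy of -9.0 kcal/mol in electronic energy between the minima at the two ends of the path at B3LYP-D3(BJ)/def2-SVP in the gas phase.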